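The drawn reaction, `O[CH:4]=[O:3].C/[CH:5]=[C:2](/C)N>>C[CH:5]1[O:3][CH:4](O)[C:2]1(C)N`, has a hydroxyl group and a hydrogen on C4, an amino group and a methyl group on C2, and a methyl group and a hydrogen on C5. In this step, as in every member of its class, a carbon-carbon bond forms, a carbon-oxygen bond forms, a carbon-carbon double bond becomes a single bond and a carbon-oxygen double bond becomes a single bond; the members are steps that start from two molecules, all from a public data set and recomputed here. The class takes in which changing bonds share an atom and leaves out all else in a structure; in size the members go up to 10 non-hydrogen atoms.

What are the two molecules? One is formic acid, with C4 as its carbonyl carbon and O3 as its carbonyl oxygen. The other is an enamine, whose carbon-carbon double bond joins C2 to C5.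

Which bonds change, and between which atoms? The carbonyl carbon of the acid is joined to the carbon that bears the amino group: C2-C4 forms. The carbonyl oxygen is joined to the other end of the double bond: C5-O3 forms. C2-C5 drops to a single bond, and C4-O3 drops to a single bond.

What do the reacting atoms make up at the saddle point? There, C2, C4, O3 and C5 form a ring of four atoms.

What is new in the product? It holds a four-membered ring, an oxetane, with O3 as its one oxygen. C4 now bears two ring bonds, the hydroxyl group and a hydrogen. C2 has no hydrogen: its four bonds go to C4, C5, the amino group and a methyl group. C5 bears O3, C2, a methyl group and a hydrogen.

One level throughout, B3LYP-D3(BJ)/def2-SVP, geometries and harmonic frequencies included; 298.15 K, ideal gases at 1 atm each; in this class two molecules meet at the saddle point; each barrier is taken from the separated molecules. A Gibbs free energy of activation adds to the electronic barrier the changes in zero-point energy, thermal enthalpy and, times minus the temperature, entropy. In electronic energy the barrier is 58.0 kcal/mol, in free energy 70.8 kcal/mol: this step's correction comes to +12.8 kcal/mol. By itself the entropy term is +12.8 kcal/mol: two molecules that moved freely are one unit at the saddle point, and that motion is now vibration. In the 181 steps counted for this class the median correction is +13.7 kcal/mol, four in five from +12.1 kcal/mol to +15.3 kcal/mol; this step's correction lies inside that range. The rule to carry over: electronic barrier plus 13.7 kcal/mol gives the barrier in free energy, within 1.6 kcal/mol for at least four in five counted steps. Applied here the rule yields 71.7 kcal/mol, the calculation 70.8 kcal/mol; that leaves 0.9 kcal/mol, which is inside the margin.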